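Which bonds between the named atoms have to be made and broken in `CN(C)C(=O)[C@@:3](C)([CH3:1])[Se@@:8](C)=[O:5]>>CN(C)C(=O)[C:3](C)=[CH2:1].C[Se:8][OH:5]`, and what barrier belongs to this step?

As drawn, from left to right, this step is a selenoxide syn elimination.

H1-O5 has to form, while H1-C1 and C3-Se8 break, C1-C3 rises to a double bond, and Se8-O5 drops to a single bond. The reactant `CN(C)C(=O)C(C)(C)[Se@@](C)=O` is one neutral molecule with no ring. Se8 carries three groups as drawn: a methyl group, the doubly bonded oxygen O5 and the carbon C3. O5 bears no hydrogen in the reactant and has Se8 as its one neighbour. C3 bears no hydrogen either. Its four neighbours are Se8, C1, a methyl carbon that carries no label, and the carbonyl carbon of the dimethylamide group. That carbonyl carbon holds a double bond to its oxygen and a single bond to the nitrogen, which carries two methyl groups. C1 is a methyl carbon, and H1 is one of its three hydrogens. The reacting atoms therefore form an open chain as drawn: O5 on Se8, Se8 on C3, C3 on C1, and C1 on H1. The dimethylamide group, the unlabelled methyl group on C3 and the methyl group on Se8 have no bond that changes. The step turns one molecule into two, `[CH2:1]=[C:3](C)C(=O)N(C)C` and `C[Se:8][OH:5]`. In the alkene, C1 is now a methylene end doubly bonded to C3, and C3 bears the methyl group and the dimethylamide group. In the selenium product, Se8 holds its methyl group and O5, and O5 now bears the former H1.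

Electronic energies in the gas phase, barriers from the reactant at its lowest located minimum; both levels on geometries from B3LYP-D3(BJ)/def2-SVP. +1.0 kcal/mol: by so much this step's barrier moves from B3LYP/def2-SVP, 19.0 kcal/mol, to B3LYP-D3(BJ)/def2-SVP, 20.0 kcal/mol. The 35 steps of its class computed alike show +0.6 kcal/mol in the median for that change, eight of ten between -0.1 kcal/mol and +0.9 kcal/mol: this step lies over the upper end of that span. Add the class's median to a barrier at B3LYP/def2-SVP: in eight of ten or more of these steps the sum lay within 0.7 kcal/mol of the barrier at B3LYP-D3(BJ)/def2-SVP; on a next step of the class allow for as much. For this step the sum is 19.6 kcal/mol and the barrier at B3LYP-D3(BJ)/def2-SVP 20.0 kcal/mol: 0.4 kcal/mol apart, within the allowance; that allowance is the span's longer side: a step can lie beyond the nearer end of the span and within the allowance; with nothing added the two barriers lie 1.0 kcal/mol apart; this step is one of the 35 steps counted. With the geometries unchanged, a better level, ωB97M-V/def2-TZVP, gives this step a barrier of 27.4 kcal/mol.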